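I begin with what the forecaster could see. It had the two reactants, `C=CC` and `C=NCC`, and the single product, `C=C[N@@+]([CH2-])(C)CC`. It had the list of bonds that change. It had no number of any kind.

I read the drawings myself. In the labelled reaction `C=[CH:9][CH3:5].CC[N:8]=[CH2:6]>>C=[CH:9][N@@+:8](CC)([CH2-:6])[CH3:5]`, C5 is the methyl carbon of the alkene partner and C9 is the vinyl carbon next to it. N8 is the imine nitrogen, double-bonded to the methylene carbon C6 and carrying an ethyl group. Between reactants and product, C5-C9 breaks. N8-C5 forms. N8-C9 forms. In the product N8 has four carbon neighbours and a formal positive charge, and C6 has a formal negative charge. The three reacting atoms N8, C5 and C9 make a three-membered ring at the saddle point.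

Now the forecast. The forecaster reasoned that an unactivated carbon-carbon single bond would be costly to break. It argued that the two new bonds to nitrogen would repay little, since the nitrogen should give up its double bond and take on a charge. It thought that neither partner would stabilise the charges of the product, and that the anionic methylene would stand bare. From this the forecaster expected a very hard climb. It also expected a saddle point close to the product in look, with both new bonds to nitrogen well made. The forecaster judged that the bond to the vinyl carbon should be the shorter of the two, in the mistaken belief that this carbon could share the positive charge better; an ammonium nitrogen cannot spread its charge into a vinyl group by conjugation.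

Next, the calculation. I take the geometry before anything else. The saddle point shows 1.89 Å for N8-C5 and 2.57 Å for N8-C9 and 2.26 Å for C5-C9 at the transition state. On the two new bonds: N8-C5 at the transition state, 1.89 Å, is shorter than N8-C9, 2.57 Å.

I want bond orders beside the lengths. A word on what they are: the charges are IAO charges and the bond orders are of Wiberg's kind, in the IAO basis, at B3LYP-D3(BJ)/def2-SVP on the data set's geometries. The calculation gives an N8-C5 bond order of 0.53 at the transition state, an N8-C9 bond order of 0.17 and a C5-C9 bond order of 0.41. For the imine bond the calculation gives a C6-N8 bond order of 1.74. On how far each new bond has come: N8-C5 has made 56% of its change in bond order, and N8-C9 has made 18% of its change in bond order. For the breaking bond, C5-C9 has made 61% of its change in bond order. Over all three, the three forming and breaking bonds have made 45% of their change in bond order on average.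

Now I need energies, and a convention for them: unless something else is named, an energy here is an electronic energy at B3LYP-D3/TZVP in the gas phase, and a barrier is counted from the separate reactants, each as the data set optimised it on its own. The saddle point and the energies, at B3LYP-D3/TZVP, come from the RGD1 data set, which assigned the saddle point to this reaction with a trained classifier and reports no path followed from it at a DFT level; ours, on the data set's geometries, are the bond orders and charges, at B3LYP-D3(BJ)/def2-SVP.

How high is the climb? The calculation gives a barrier of 109.4 kcal/mol in electronic energy at B3LYP-D3/TZVP in the gas phase (above the separate reactants, each as the data set optimised it on its own). Where does the product stand? The calculation gives a reaction energy in electronic energy at B3LYP-D3/TZVP in the gas phase (between the molecules of the two sides, each as the data set optimised it on its own) that comes to 54.8 kcal/mol. And the way back? The calculation gives a reverse barrier in electronic energy at B3LYP-D3/TZVP in the gas phase (above the product as the data set optimised it on its own) that comes to 54.7 kcal/mol.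

Now I go item by item. On the barrier: the blind forecast of 75.0 kcal/mol for the barrier in electronic energy at B3LYP-D3/TZVP in the gas phase (above the separate reactants, each as the data set optimised it on its own) was 34.4 kcal/mol too low. On the bond to the methyl carbon: the blind forecast of 2.05 Å for N8-C5 at the transition state was 0.16 Å too long. On the bond to the vinyl carbon: the forecast of 1.95 Å for N8-C9 was 0.62 Å too short. On the look of the saddle point: the blind forecast that the transition state would be late does not hold: the transition state is central.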